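In `C=[N:5][CH3:6].C/[N:7]=[CH:9]/O>>C=[N:5][CH:9](O)[N:7](C)[CH3:6]`, how do the new bonds C9-N5 and N7-C6 form while C6-N5 breaks? In this step, as in every member of its class, two carbon-nitrogen bonds form, a carbon-nitrogen bond breaks and a carbon-nitrogen double bond becomes a single bond; the members are steps that start from two molecules, all from a public data set and recomputed here. In the steps of one class the same bonds change and the same ones share an atom; the members have at most 10 non-hydrogen atoms.

One molecule, `C=[N:5][CH3:6]`, is an imine: N5 is double-bonded to a methylene carbon and single-bonded to C6, the carbon of a methyl group. Its partner, `C/[N:7]=[CH:9]/O`, is an imine too: N7 carries a methyl group of its own and is double-bonded to C9, and C9 bears a hydroxyl group and one hydrogen. Each molecule brings two reacting atoms: N5 and C6 from the one, N7 and C9 from the other. N5 takes C9 as a new neighbour, and C9-N7 drops to a single bond. C6-N5 breaks and N7-C6 forms, so the methyl group of C6, with its three hydrogens, passes from N5 to N7. At the saddle point the reacting atoms N5, C6, N7 and C9 form a ring of four atoms. In the product, C9 carries four single bonds, to N5, N7, the hydroxyl oxygen and its hydrogen; N7 bears two methyl groups and C9; and N5 bears the methylene carbon and C9.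

Both barriers count from the separated molecules, at B3LYP-D3(BJ)/def2-SVP in the gas phase, with geometries and harmonic frequencies of that level; in this class two molecules meet at the saddle point. No vibration is ever at rest; what all of them keep at absolute zero is the zero-point energy, and its change enters the barrier. This step's barrier is 67.9 kcal/mol in electronic energy and 68.2 kcal/mol with zero-point energy: a correction of +0.3 kcal/mol. Among 102 steps of this class the correction runs from +0.1 kcal/mol to +1.9 kcal/mol in four cases of five, with +1.2 kcal/mol as its median; the step told here lies inside that range. With 1.2 kcal/mol added, the electronic barrier met the barrier with zero-point energy within 1.1 kcal/mol in at least four of five counted steps; the same serves for a further step of the class. Here: 69.1 kcal/mol by the sum, 68.2 kcal/mol by the calculation: 0.9 kcal/mol apart, inside the margin.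

How often such an estimate holds was counted on some computed cases of the class; for further cases it may hold less often.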